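Which bonds change in this rearrangement, what barrier belongs to it in two kinds of calculation, and where does it stand among the steps of its class? Read as drawn, the step is `[H]/N=[CH:6]/[N:9](C)[CH:1]=[CH2:7]>>[H]/N=[CH:6]/[CH2:7]/[CH:1]=[N:9]/C`, and three groups sit on the reacting nitrogen N9: a methyl group, a vinyl group through C1 and an imine carbon, C6. Steps of two public data sets, computed anew, with the same pattern of forming, breaking and order-changing bonds between the same elements make up its class.

The reactant is an open-chain amidine. C6 bears one hydrogen, a double bond to an imine nitrogen that carries its own hydrogen, and a single bond to N9. Next to N9, C1 bears one hydrogen and a double bond to C7, and C7 is a methylene end with two hydrogens. C6 and C7 share no bond in the reactant, with N9 and C1 between them. Beyond these groups, the reacting atoms carry nothing.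

C6-C7 forms as a new carbon-carbon bond. N9-C6 breaks. N9-C1 rises to a double bond, and C1-C7 drops to a single bond. At the saddle point the reacting atoms C6, C7, C1 and N9 form a ring of four atoms. Every hydrogen stays on the atom that bears it in the reactant. The product `[H]/N=[CH:6]/[CH2:7]/[CH:1]=[N:9]/C` is an open chain with two imine groups joined through C7, now a methylene carbon between C6 and C1, and N9 now bears C1 and the methyl group.

The geometries come from B3LYP-D3(BJ)/def2-SVP; the barriers, electronic energies in the gas phase, count from the minimum at the reactant end of the path. This step's barrier reads 81.5 kcal/mol at M06-2X/def2-TZVP and 82.0 kcal/mol at ωB97M-V/def2-TZVP, a move by +0.5 kcal/mol. Eight of ten of the 196 steps of its class computed alike show a move between -2.2 kcal/mol and 0.0 kcal/mol, with a median of -1.6 kcal/mol: this step lies over the upper end of that span. What to allow for on a next step of this class computed alike: 1.6 kcal/mol around the barrier at M06-2X/def2-TZVP with the class's median added, as in eight of ten or more of these steps. This step's own sum, 79.9 kcal/mol, misses its barrier at ωB97M-V/def2-TZVP by 2.1 kcal/mol: more than the allowance; taken as it is, the barrier at M06-2X/def2-TZVP misses that at ωB97M-V/def2-TZVP by 0.5 kcal/mol; this step is itself among the 196 steps counted.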